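The forecaster could see the structures, the bonds that change, the level and the medium. It could see no number of the calculation. The reaction as drawn is `[N-:4]=[N+:7]=[O:5].CO/[CH:8]=[CH:2]/C>>CO[C@@H:8]1[O:5][N:7]=[N:4][C@H:2]1C`.

As drawn, from left to right, this step is a 1,3-dipolar cycloaddition of nitrous oxide to an alkene.

Partner A is `[N-:4]=[N+:7]=[O:5]`, which bears N4, O5 and N7, and partner B is `C/[CH:2]=[CH:8]/OC`, which bears C2 and C8. The methoxy group sits on C8 and the methyl group on C2. Two bonds form, O5-C8 and N4-C2, and they close a ring of five atoms: C8, O5, N7, N4 and C2. C8-C2 drops to a single bond, and so does O5-N7.

How high should the barrier be? The forecaster thought that bending partner A out of its linear arrangement would cost much energy. It reasoned that the methoxy group should lower the barrier, but it expected the deformation of partner A to weigh more.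

What should the two new bonds look like at the transition state? The forecaster argued that the methoxy group would push electron density onto C2. It expected C2 to act as the nucleophilic carbon and N4 as the electrophilic end of the dipole, so it expected N4-C2 to lead and to be the shorter bond. The forecaster judged that O5 would be a weak nucleophile and mistook C8 for the less electrophilic carbon, though the methoxy-bearing carbon is the more electrophilic of the two, and it expected O5-C8 to lag and stay long.

Where on the path should the transition state lie? The forecaster judged the step exothermic and the forming bonds long, and it concluded that the transition state would be central.

Now the calculation, and the height of the climb. Energies are given in electronic energy at ωB97M-V/def2-TZVP//B3LYP-D3(BJ)/def2-SVP in the gas phase and a barrier is counted from the complex of the two partners, unless something else is named. For this step the calculation gives a barrier of 28.4 kcal/mol at ωB97M-V/def2-TZVP//B3LYP-D3(BJ)/def2-SVP in the gas phase, in electronic energy, above the complex of the two partners. The blind forecast of 26.0 kcal/mol for the barrier in electronic energy above the complex of the two partners at ωB97M-V/def2-TZVP//B3LYP-D3(BJ)/def2-SVP in the gas phase lies 2.4 kcal/mol under the calculated value.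

What does it cost to bring the two partners into shape? The electronic distortion energy of partner B at B3LYP-D3(BJ)/def2-SVP in the gas phase, 10.3 kcal/mol, is smaller than that of partner A, 35.5 kcal/mol. Set against that cost comes an electronic interaction energy of -25.1 kcal/mol between the two distorted partners at the transition state at B3LYP-D3(BJ)/def2-SVP in the gas phase.

How long are the two new bonds at the saddle point? The optimised structure has O5-C8 at 2.23 Å at the transition state. The forecast of 2.40 Å for O5-C8 is 0.17 Å longer than the calculated value. The ring's other new bond stands as N4-C2 at 1.99 Å. The forecast of 2.05 Å for N4-C2 is 0.06 Å longer than the calculated value and counts as a hit.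

One question remains, the look of the transition state. Bond orders are Wiberg bond orders in the IAO basis and charges are IAO charges, at B3LYP-D3(BJ)/def2-SVP. The calculation finds an O5-C8 bond order of 0.24 at the transition state and an N4-C2 bond order of 0.45. The remaining ring bonds carry an O5-N7 bond order of 1.37, a C8-C2 bond order of 1.41 and an N4-N7 bond order of 2.07. O5-C8 has made 26% of its change in bond order, and N4-C2 has made 46% of its change in bond order. On average the two forming bonds stand at 36% of their change in bond order. The blind forecast that the transition state would be central does not hold: this is an early transition state.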